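Only the drawn structures, the bonds that change, the level and the medium lay before the forecaster, with no number of the calculation among them. The reaction as drawn is `CC[N:6]=[N+:4]=[N-:3].Brc1ccc([C:5]#[CH:7])cc1>>CC[n:6]1[n:4][n:3][cH:7][c:5]1-c1ccc(Br)cc1`. As drawn, from left to right, this step is a 1,3-dipolar cycloaddition of an azide to an alkyne. Partner A is `CC[N:6]=[N+:4]=[N-:3]`, which bears N3, N4 and N6, and partner B is `[CH:7]#[C:5]c1ccc(Br)cc1`, which bears C5 and C7. N6 carries the ethyl group, C5 carries the bromophenyl ring and C7 carries a hydrogen. The new bonds N6-C5 and N3-C7 form in this step. The drawn product holds a ring of five atoms.

The forecaster reasoned that no catalyst and no strong push-pull pairing were present. It thought that conjugation of the bromophenyl ring with the alkyne would lower its frontier orbital energies (mistakenly, as such conjugation lowers the LUMO but raises the HOMO) and help the approach of the terminal nitrogen. The forecaster assumed that the ethyl group on N6 would obstruct the approach to C5 and its aryl ring. The forecaster concluded that these two effects would roughly cancel in a barrier counted from the weakly bound complex of the partners. The forecaster reasoned that N3-C7 would be the more advanced bond because both ends would be free and N3 would carry the largest coefficient of the dipole. It expected N6-C5 to be the lagging bond because the ethyl group and the aryl ring would obstruct each other. The aryl ring should also have to begin to twist out of conjugation. The forecaster inferred a shorter N3-C7 and a longer N6-C5 at the transition state. It reasoned that both distances would stay above final bond lengths while the barrier would already be paid. The forecaster concluded that the transition state would be central on the path.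

The level is ωB97M-V/def2-TZVP//B3LYP-D3(BJ)/def2-SVP in the gas phase, the energies are given in electronic energy with zero-point energy and a barrier is counted from the complex of the two partners, unless something else is named. The first question is the height of the climb. With the saddle point and the minima on both sides kept as optimised at B3LYP-D3(BJ)/def2-SVP, the barrier in electronic energy with zero-point energy above the complex of the two partners in the gas phase comes to 19.1 kcal/mol at B3LYP-D3(BJ)/def2-SVP, 25.2 kcal/mol at M06-2X/def2-TZVP, 18.4 kcal/mol at PBE0-D3(BJ)/def2-SVP, 22.3 kcal/mol at ωB97X-D/def2-SVP and 22.9 kcal/mol at ωB97M-V/def2-TZVP. The blind forecast of 27.0 kcal/mol for the barrier in electronic energy with zero-point energy above the complex of the two partners at ωB97M-V/def2-TZVP//B3LYP-D3(BJ)/def2-SVP in the gas phase proved 4.1 kcal/mol too high. The step as a whole comes with a -65.4 kcal/mol reaction energy in electronic energy with zero-point energy between the minima at the two ends of the path at ωB97M-V/def2-TZVP//B3LYP-D3(BJ)/def2-SVP in the gas phase.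

The geometry of the saddle point comes next. The optimised structure has a single imaginary frequency of 448i cm-1. Between the ethyl-bearing nitrogen and the aryl-bearing carbon it shows an N6-C5 distance of 2.23 Å at the transition state. The forecast of 2.30 Å for N6-C5 proved 0.07 Å too long, which counts as a hit. Between the terminal nitrogen and the terminal carbon stands an N3-C7 distance of 2.13 Å. The forecast of 2.15 Å for N3-C7 proved 0.02 Å too long, which counts as a hit. The path ends with an N6-C5 distance of 1.37 Å at the product end of the path and an N3-C7 distance of 1.36 Å.

By bond order is meant the Wiberg bond order in the IAO basis, by charge the IAO charge, at B3LYP-D3(BJ)/def2-SVP. Along the path the bonds change in one stage. The transition state carries an N6-C5 bond order of 0.25 at the transition state and an N3-C7 bond order of 0.33. The bonds inherited from the two partners stand at an N6-N4 bond order of 1.47, an N4-N3 bond order of 2.11 and a C5-C7 bond order of 2.49. The remaining question is the position of the saddle point along the path. On the scale of the whole path, N6-C5 has made 20% of its change in bond order, and N3-C7 has made 24% of its change in bond order. The two forming bonds have made 22% of their change in bond order on average. The blind forecast that the transition state would be central does not hold: the saddle point is early.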